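Question: for the rearrangement `FC(F)(F)O/[CH:5]=[CH:3]\[CH2:8][O:9][CH:7]=[CH2:1]>>FC(F)(F)O[C@H:5]([CH2:1][CH:7]=[O:9])[CH:3]=[CH2:8]` through the boat-shaped ring of six reacting atoms, how high is the barrier, how long are the two changing bonds at the saddle point, and where on the path does the saddle point lie?

The forecaster thought of a pericyclic shift of an allyl vinyl ether on seeing the structures, and it expected a single motion to lead to the unsaturated aldehyde. As drawn, the reactant `[CH2:1]=[CH:7][O:9][CH2:8]/[CH:3]=[CH:5]\OC(F)(F)F` carries the trifluoromethoxy group on C5. That carbon is one end of the allyl part, and the group stands cis on the double bond. The vinyl end C1 must reach C5. C1-C5 forms and O9-C8 breaks. In the product `[CH2:8]=[CH:3][C@@H:5]([CH2:1][CH:7]=[O:9])OC(F)(F)F` C7 and O9 make up the aldehyde group, and C3 and C8 make up the vinyl group.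

The forecaster reasoned that a cis substituent would cost a chair something too, so that the boat should suffer a smaller handicap than it would in the unsubstituted case. It still expected the boat to pay for the eclipsed arrangement of its two fragments and, mistakenly, for the close approach of the ether oxygen to the end where the new bond forms, whereas the ring atoms that a boat brings closer are the central carbons C3 and C7. The barrier should therefore lie somewhat above that of a plain chair rearrangement. The forecaster argued that the lone pairs of the oxygen on C5 could support developing positive charge there, which would push the saddle point toward bond breaking, while the fluorines were expected to blunt that effect. The forming bond was expected to be noticeably long and the breaking bond to be clearly stretched from a normal single bond. Both bonds would then be partway along, and the forecaster judged the saddle point to be central.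

Now the calculation, geometry to begin with. The optimised saddle point has a single imaginary frequency of 425i cm-1, and in it the vinyl end and the allyl end stand apart with C1-C5 at 2.43 Å at the transition state. On this distance, the forecast of 2.35 Å for C1-C5 was 0.08 Å too short, which counts as a hit. For reference, the finished bond is found as C1-C5 at 1.53 Å at the product end of the path.

The carbon-oxygen bond starts as O9-C8 at 1.42 Å at the reactant end of the path. At the top of the path the structure shows O9-C8 at 2.03 Å at the transition state. The forecast of 1.98 Å for O9-C8 was 0.05 Å too short, which counts as a hit.

The heights need a convention: energies are given in free energy (low modes after Grimme, 1 atm) at PBE0-D3(BJ)/def2-TZVP//B3LYP-D3(BJ)/def2-SVP in the gas phase, unless something else is named, and a barrier is counted from the reactant at its lowest located minimum. The other functionals come in as a check on the spread. One of them yields a 39.9 kcal/mol barrier in free energy (low modes after Grimme, 1 atm) above the reactant at its lowest located minimum at M06-2X/def2-TZVP//B3LYP-D3(BJ)/def2-SVP in the gas phase. The geometry's own method yields a 32.6 kcal/mol barrier in free energy (low modes after Grimme, 1 atm) above the reactant at its lowest located minimum at B3LYP-D3(BJ)/def2-SVP in the gas phase. The reference value is a 34.4 kcal/mol barrier in free energy (low modes after Grimme, 1 atm) above the reactant at its lowest located minimum at PBE0-D3(BJ)/def2-TZVP//B3LYP-D3(BJ)/def2-SVP in the gas phase. As to that height, the blind forecast of 31.5 kcal/mol for the barrier in free energy (low modes after Grimme, 1 atm) above the reactant at its lowest located minimum at PBE0-D3(BJ)/def2-TZVP//B3LYP-D3(BJ)/def2-SVP in the gas phase was 2.9 kcal/mol too low. The other side of the hill is described by a reaction energy of -16.7 kcal/mol in free energy (low modes after Grimme, 1 atm) between the separate, relaxed molecules of the two sides at PBE0-D3(BJ)/def2-TZVP//B3LYP-D3(BJ)/def2-SVP in the gas phase.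

What remains is the position of the saddle point on the path, and that is read from bond orders. Here by bond order is meant the Wiberg bond order in the IAO basis, by charge the IAO charge, at B3LYP-D3(BJ)/def2-SVP. The analysis assigns a bond order of 0.29 for C1-C5 at the transition state and a bond order of 0.35 for O9-C8. Expressed as progress, C1-C5 stands at 29% of its change in bond order, and O9-C8 stands at 63% of its change in bond order. For the pair, the two forming and breaking bonds have made 46% of their change in bond order on average. Regarding the position, the blind forecast that the transition state would be central holds: this is a central transition state.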